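Put yourself where the forecaster stood. You have the two structures and you know which bonds change, and you have no number from the calculation. Here is the reaction as drawn: `COc1cccc(/[CH:9]=[N+:3](/C)[O-:4])c1.C[C:8]#[C:6]Br>>COc1cccc([C@@H:9]2[N:3](C)[O:4][C:8](C)=[C:6]2Br)c1`. As drawn, from left to right, this step is a 1,3-dipolar cycloaddition of a nitrone to an alkyne. Partner A is `COc1cccc(/[CH:9]=[N+:3](/C)[O-:4])c1`, which bears N3, O4 and C9, and partner B is `C[C:8]#[C:6]Br`, which bears C6 and C8.

Look at what you can read off the drawing. C9 carries the aryl ring and one hydrogen, and it is doubly bonded to N3, which carries a methyl group and O4. On the other partner, C6 carries the bromine and C8 a methyl group, and these two carbons are triply bonded. Two bonds form, C9-C6 and O4-C8. They close a five-membered ring of C9, N3, O4, C8 and C6, with a double bond left between C6 and C8 and a single bond left between C9 and N3.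

What would you make of that? The forecaster reasoned that the aryl group would make C9 the softer, more nucleophilic end of the dipole, but it was mistaken about the nucleophilic end, which in a nitrone is the oxygen. It thought that bromine would draw electrons away from C6 and that the methyl group would push them into C8. In the forecaster's view C6 would then be the more electrophilic alkyne carbon. The forecaster expected the carbon-carbon bond to be the shorter of the two forming bonds at the transition state, and it expected the carbon-oxygen bond to be somewhat longer. The forecaster thought that an alkyne would be stiffer and less polarizable than an alkene, and it judged that this alkyne would have only weak activation. That should push the barrier up. The forecaster judged that both forming bonds would be clearly committed yet still distant from their final lengths, and it concluded that the transition state would be central.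

Now to the calculation. What kind of path do you get? The path runs in one stage, and the saddle point carries a single imaginary frequency of 394i cm-1. Of the stretching of the two forming bonds in the imaginary mode, C9-C6 makes up 62%.

How long are the forming bonds at that point? The optimised structure has a C9-C6 distance of 2.22 Å at the transition state. The forecast of 2.20 Å for C9-C6 was 0.02 Å too short, which counts as a hit. At the oxygen end, the same structure has an O4-C8 distance of 2.12 Å. The forecast of 2.35 Å for O4-C8 was 0.23 Å too long. The guess that the carbon-carbon bond would be the shorter forming bond does not hold. For scale, the finished ring has a C9-C6 distance of 1.52 Å at the product end of the path and an O4-C8 distance of 1.37 Å.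

How far have the bonds come? By bond order is meant the Wiberg bond order in the IAO basis, by charge the IAO charge, at B3LYP-D3(BJ)/def2-SVP. The two new bonds show C9-C6 with a bond order of 0.31 at the transition state and O4-C8 with a bond order of 0.30. The other ring bonds show C9-N3 with a bond order of 1.34, C6-C8 with a bond order of 2.40 and N3-O4 with a bond order of 1.21. C9-C6 stands at 32% of its change in bond order, and O4-C8 stands at 29% of its change in bond order. On average the two forming bonds stand at 30% of their change in bond order. The blind forecast that the transition state would be central does not hold: this is an early transition state.

Now you need energies, and first the convention: unless something else is named, an energy here is a free energy (harmonic, 1 M) at ωB97M-V/def2-TZVP on geometries from B3LYP-D3(BJ)/def2-SVP in the gas phase and a barrier is counted from the complex of the two partners. Start with the frontier orbitals. Partner A has the HOMO of partner A at -5.6 eV at B3LYP-D3(BJ)/def2-SVP and the LUMO of partner A at -1.5 eV at B3LYP-D3(BJ)/def2-SVP. Partner B has the HOMO of partner B at -6.9 eV at B3LYP-D3(BJ)/def2-SVP and the LUMO of partner B at 0.3 eV at B3LYP-D3(BJ)/def2-SVP. The gap from the HOMO of partner B to the LUMO of partner A at B3LYP-D3(BJ)/def2-SVP, 5.4 eV, is smaller than the gap from the HOMO of partner A to the LUMO of partner B at B3LYP-D3(BJ)/def2-SVP, 5.9 eV. Which way has charge moved at the saddle point? Partner A has given up 0.06 e of charge at the transition state, and partner B has taken up 0.06 e of charge at the transition state.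

Where does the path end? The step comes with a -40.3 kcal/mol reaction energy in free energy (harmonic, 1 M) between the minima at the two ends of the path at ωB97M-V/def2-TZVP//B3LYP-D3(BJ)/def2-SVP in the gas phase.

And the climb? Begin with what it costs to bend the partners into their saddle-point shapes. The electronic distortion energy of partner A at B3LYP-D3(BJ)/def2-SVP in the gas phase, 14.2 kcal/mol, and that of partner B, 13.5 kcal/mol, are about the same. The 14.2 kcal/mol of electronic energy to distort partner A, the 13.5 kcal/mol of electronic energy to distort partner B and the electronic interaction energy of -17.9 kcal/mol between them add up to the barrier of 9.8 kcal/mol in electronic energy above the separated molecules at B3LYP-D3(BJ)/def2-SVP in the gas phase. Last, the calculation gives a barrier that comes to 23.7 kcal/mol in free energy (harmonic, 1 M) above the complex of the two partners at ωB97M-V/def2-TZVP//B3LYP-D3(BJ)/def2-SVP in the gas phase. The blind forecast of 26.0 kcal/mol for the barrier in free energy (harmonic, 1 M) above the complex of the two partners at ωB97M-V/def2-TZVP//B3LYP-D3(BJ)/def2-SVP in the gas phase was 2.3 kcal/mol too high.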